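`CC[C:5]1=[CH:1][C:7](=O)[C@H:4]1F`

A: C7-C4 breaks, and that is the one bond of `CC[C:5]1=[CH:1][C:7](=O)[C@H:4]1F` that goes outright. C7-C1 rises to a double bond, C5-C4 rises to a double bond, and C1-C5 drops to a single bond.

B: Which atoms carry what?

A: C4 holds the fluorine and one hydrogen, C5 holds the ethyl group, C7 is the carbonyl carbon, and C1 holds one hydrogen. In the reactant these four carbons make up a four-membered ring. In `CC/[C:5]([CH:1]=[C:7]=O)=[CH:4]\F` the chain is open: C7 keeps its oxygen and is double-bonded to C1, and C4 is the fluorine-bearing end of the double bond to C5.

A: The step drawn here, read from left to right, is an electrocyclic ring opening of a cyclobutenone to a vinylketene.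

B: Where was the geometry found?

A: The saddle point and the minima on both sides were optimised at B3LYP-D3(BJ)/def2-SVP in the gas phase. Every other level is a single point on those geometries.

B: Two questions stand open, then. How high is the barrier at that level, and how far does the number differ at the other levels?

A: For the energies, what follows is electronic energy at B3LYP-D3(BJ)/def2-SVP in the gas phase wherever nothing else is named, with each barrier counted from the reactant at its lowest located minimum. Start at the geometry's own level, where the calculation gives a 22.5 kcal/mol barrier in electronic energy above the reactant at its lowest located minimum at B3LYP-D3(BJ)/def2-SVP in the gas phase.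

B: And the energy of the whole step, from reactant to product?

A: That is a reaction energy in electronic energy between the separate, relaxed molecules of the two sides at B3LYP-D3(BJ)/def2-SVP in the gas phase that comes to -3.0 kcal/mol.

B: Same geometries, next level. What stands there for the barrier?

A: On those geometries the calculation yields a 23.0 kcal/mol barrier in electronic energy above the reactant at its lowest located minimum at B3LYP/def2-SVP//B3LYP-D3(BJ)/def2-SVP in the gas phase.

B: And for the whole step?

A: This step has a reaction energy in electronic energy between the separate, relaxed molecules of the two sides at B3LYP/def2-SVP//B3LYP-D3(BJ)/def2-SVP in the gas phase that comes to -2.2 kcal/mol.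

B: What is the shift against the geometry's own level?

A: In electronic energy in the gas phase, the change from B3LYP-D3(BJ)/def2-SVP to B3LYP/def2-SVP//B3LYP-D3(BJ)/def2-SVP moves the barrier, counted from the reactant at its lowest located minimum, by 0.5 kcal/mol, which counts as about the same.

B: Now a change of basis set. What is the barrier there?

A: On the same geometries the calculation brings a 21.8 kcal/mol barrier in electronic energy above the reactant at its lowest located minimum at B3LYP-D3(BJ)/def2-TZVP//B3LYP-D3(BJ)/def2-SVP in the gas phase.

B: The whole step again?

A: Here the step has a reaction energy in electronic energy between the separate, relaxed molecules of the two sides at B3LYP-D3(BJ)/def2-TZVP//B3LYP-D3(BJ)/def2-SVP in the gas phase that comes to -4.2 kcal/mol.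

B: And the shift for this level?

A: In electronic energy in the gas phase, the change from B3LYP-D3(BJ)/def2-SVP to B3LYP-D3(BJ)/def2-TZVP//B3LYP-D3(BJ)/def2-SVP moves the barrier, counted from the reactant at its lowest located minimum, by 0.7 kcal/mol, which counts as about the same.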